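`[BH3-:4][NH3+:5].C[C:1](C)=[N:9]c1cccc(F)c1>>[BH2:4][NH2:5].C[CH:1](C)[NH:9]c1cccc(F)c1`

`[BH3-:4][NH3+:5].C[C:1](C)=[N:9]c1ccco1>>[BH2:4][NH2:5].C[CH:1](C)[NH:9]c1ccco1`

Taken from left to right as drawn, the one reaction is a transfer of two hydrogens from an amine borane to an imine and so is the other.

One thing separates the two drawings: the group on N9, a 3-fluorophenyl ring in the 3-fluorophenyl member and a 2-furyl ring in the 2-furyl member. On the left-hand side of each reaction stand two molecules: the amine borane, with B4 joined to N5, and the imine, in which C1 carries two methyl groups and a double bond to N9. The right-hand side also has two molecules: the boron-nitrogen compound, with two hydrogens on B4 and two on N5, and the amine, with its ring on N9. The bond changes are the same in both members. The bonds H5-N5 and B4-H4 are gone. The bonds H5-N9 and H4-C1 are new, and C1-N9 drops to a single bond. On both sides of each reaction, the changed group sits directly on N9, an atom whose bonds change, and is joined to it through a ring carbon. In the 3-fluorophenyl member, that carbon belongs to a six-membered ring, and the fluorine stands further off, on a ring carbon two bonds away from it. In the 2-furyl member, that carbon belongs to a five-membered ring and is bonded to the ring oxygen.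

Lower means further towards the negative; at 1.0 kcal/mol or less apart, two reaction energies are too close to call; the reaction energies compared come from the single level B3LYP-D3(BJ)/def2-SVP, for the gas phase; the structures of reactants and products were optimised once, at B3LYP-D3(BJ)/def2-SVP, and their harmonic frequencies come from that level too; for both members the reaction energy is taken between the separate, relaxed molecules of the two sides, right-hand side less left-hand side; the conditions behind a free energy are an ideal gas at 1 atm for each molecule, and 298.15 K.

Taken in electronic energy, the reaction energy is -29.6 kcal/mol in the 3-fluorophenyl member's case and -25.4 kcal/mol in the 2-furyl member's: the 3-fluorophenyl member is lower in reaction energy by 4.2 kcal/mol.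

The 3-fluorophenyl member has a reaction energy of -26.7 kcal/mol in free energy, the 2-furyl member one of -23.5 kcal/mol: the 3-fluorophenyl member is lower in reaction energy by 3.2 kcal/mol.

Run the 2-furyl member's reaction forwards and the 3-fluorophenyl member's backwards, on paper: the energy of that exchange is the 2-furyl member's reaction energy less the 3-fluorophenyl member's.

As the kind of energy changes, the 3-fluorophenyl member's reaction energy shifts by +2.9 kcal/mol, the 2-furyl member's by +1.9 kcal/mol; the difference between the two changes by 1.0 kcal/mol, from +4.2 kcal/mol to +3.2 kcal/mol.

For 151 pairs from 125 reactions of the class, signs aside, the median is 2.0 kcal/mol for a reaction energy's shift and 0.4 kcal/mol for a difference's change, and 0.8 kcal/mol bounds the change in eight pairs out of ten; 95 pairs can be ranked in electronic energy, and in free energy the ranking is unchanged in 83, reversed in none and lost, as too close, in 12; that count includes this pair.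

For a pair of the class that was not counted, carry the difference in electronic energy over unchanged; eight times out of ten the difference in free energy lies within 0.8 kcal/mol of that; the ranking is kept in 83 of 95 ranked pairs; single reaction energies are shifted at least twice as much, 2.0 kcal/mol against 0.4 kcal/mol in the median; the counts compare one setting with the other and give no verdict on the harmonic treatment.

The rule, applied to this pair, misses by 1.0 kcal/mol, outside the 0.8 kcal/mol allowed; the ranking is the same both times: the 3-fluorophenyl member lies lower in electronic energy and in free energy.

How often such an estimate holds was counted on some computed cases of the class; for further cases it may hold less often.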